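I start with the drawing. `CC(C)OC(=O)[CH:7]=[CH2:9]` has its double bond between C7 and C9. C7 carries the ester group. C9 is a bare methylene end, with no group on it. `[N-:4]=[N+:1]=[O:6]` is a chain of three atoms. N4 stands at one end and bears the formal negative charge. N1 stands in the middle and bears the formal positive charge. O6 stands at the other end. I have two ends on each partner, and that allows two ways of joining them.

I take one way. O6 goes to C9 and N4 goes to C7, and the ester group ends up on a carbon bound to nitrogen. That is the substituted carbon at nitrogen path: `[N-:4]=[N+:1]=[O:6].CC(C)OC(=O)[CH:7]=[CH2:9]>>CC(C)OC(=O)[C@H:7]1[N:4]=[N:1][O:6][CH2:9]1`. Now the other way. O6 goes to C7 and N4 goes to C9, and the ester group ends up on a carbon bound to oxygen. That is the substituted carbon at oxygen path: `[N-:4]=[N+:1]=[O:6].CC(C)OC(=O)[CH:7]=[CH2:9]>>CC(C)OC(=O)[C@H:7]1[O:6][N:1]=[N:4][CH2:9]1`. Two new bonds form on each path. On each, O6-N1 drops to a single bond and C7-C9 drops to a single bond. In each transition state the reacting atoms form a ring of five atoms, and the ester carbonyl group is s-cis to the reacting C7-C9 double bond.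

Which pairing should go more readily, from the structures alone? The forecaster reasoned, probably mistakenly, that N4 would be the nucleophilic end of the dipole; in nitrous oxide that end is usually taken to be the oxygen. From that probably mistaken premise, it reasoned that O6 would be the poorly donating end. It thought that the ester group would make C9 the natural site for nucleophilic attack. It mistakenly expected that C7 would stabilize a partial positive charge, though the ester group there stabilizes a negative charge instead. On those premises the forecaster judged that N4 with C9 and O6 with C7 would be the matched pairing. In the forecaster's view the other pairing would mismatch the orbitals. The forecaster expected that the substituted carbon at oxygen path would have the lower barrier.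

Energies now: energies are given in electronic energy at ωB97M-V/def2-TZVP//B3LYP-D3(BJ)/def2-SVP in the gas phase, unless something else is named, and a barrier is counted from the separated molecules. The blind forecast that the substituted carbon at oxygen path would have the lower barrier does not hold: the barrier in electronic energy above the separated molecules at ωB97M-V/def2-TZVP//B3LYP-D3(BJ)/def2-SVP in the gas phase on the substituted carbon at oxygen path, 28.1 kcal/mol, and that on the substituted carbon at nitrogen path, 27.3 kcal/mol, are about the same. I put the gap down plainly: the barrier in electronic energy above the separated molecules at ωB97M-V/def2-TZVP//B3LYP-D3(BJ)/def2-SVP in the gas phase of the substituted carbon at nitrogen path and that of the substituted carbon at oxygen path lie 0.8 kcal/mol apart, which counts as about the same. The substituted carbon at nitrogen path and the substituted carbon at oxygen path lie too close to name a winner.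

Next I turn to the transition states themselves. The charges are IAO charges and the bond orders are of Wiberg's kind, in the IAO basis, at B3LYP-D3(BJ)/def2-SVP. The transition state is central in both paths. I look at the forming bonds and at the two ends of the chain: the two paths are about the same in the mean share of their change in bond order that the two forming bonds have made, the charge on O6 and the charge on N4, all at the transition state. I ask what differs. The synchronicity at the transition state of the substituted carbon at nitrogen path, 1.00, is larger than that at the transition state of the substituted carbon at oxygen path, 0.81.

Now the two alkene carbons, C7 and C9. The calculation places -0.13 e on C7 at the transition state of the substituted carbon at oxygen path and -0.24 e on C9. Beside these stand -0.19 e on C7 at the transition state of the substituted carbon at nitrogen path and -0.18 e on C9.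

I move on to the products. Both are rings of five atoms. They differ in the neighbour of the carbon with the ester group: nitrogen in one, oxygen in the other. The reaction energy in electronic energy between the separate, relaxed molecules of the two sides at ωB97M-V/def2-TZVP//B3LYP-D3(BJ)/def2-SVP in the gas phase on the substituted carbon at oxygen path, -8.9 kcal/mol, and that on the substituted carbon at nitrogen path, -8.2 kcal/mol, are about the same. I close with one more pair of barriers: the barrier in electronic energy above the separated molecules at B3LYP-D3(BJ)/def2-SVP in the gas phase on the substituted carbon at oxygen path, 22.8 kcal/mol, and that on the substituted carbon at nitrogen path, 22.8 kcal/mol, are about the same.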